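`C[C@H:5]1[CH2:6][CH:2]=[N:7]1`

How high is the climb when this ring opens, and where on the way does the transition state lie?

Let us begin with what the drawing itself tells us, before any energy comes into it. The ring has four members. Going round it, we meet C5, C6, C2 and N7. C5 is a stereocentre: it carries a methyl group and one hydrogen, and inside the ring it is bonded to C6 and to N7. C6, its neighbour, is a plain methylene carbon. C2 holds one hydrogen and is joined by a double bond to N7, and N7 carries no group beyond its two ring neighbours. So the methyl group sits directly on one carbon of the C6-C5 bond, while the other carbon of that bond bears only hydrogens.

Here is the step as drawn: `C[C@H:5]1[CH2:6][CH:2]=[N:7]1>>C/[CH:5]=[N:7]/[CH:2]=[CH2:6]`.

Read the two sides against each other and you can name every change. C6-C5 breaks. C6-C2 rises to a double bond, N7-C5 rises to a double bond, and C2-N7 drops to a single bond. On the right the ring is gone, and a chain runs from the methyl group through C5, N7 and C2 to a methylene end at C6.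

The step drawn here, read from left to right, is a four-electron ring opening of a 1-azetine.

What should a forecaster who has only these structures expect? The forecaster reasoned that the methyl group would lower the barrier only slightly. The forecaster reasoned that the ring nitrogen would make the bond-breaking a little easier than in an all-carbon ring. It judged that the step would still have a real barrier to cross. The forecaster pictured C6-C5 at the transition state as stretched beyond a normal single bond but unbroken. It expected the reorganisation of the double bonds to stand about midway there, so the transition state should be central. The forecaster argued that the breaking bond and the new double bonds would develop in one motion, so the path should run in a single stage.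

Now to the calculation. What follows is electronic energy at B3LYP-D3(BJ)/def2-SVP in the gas phase wherever nothing else is named, with each barrier counted from the minimum at the reactant end of the path. Also, by bond order is meant the Wiberg bond order in the IAO basis.

Follow the molecule along the path, and keep your eye on C6-C5, the ring bond that has to go. 24% into the stretch of the path in which the bonds change, the electronic energy at B3LYP-D3(BJ)/def2-SVP in the gas phase stands at 27.1 kcal/mol above the minimum at the reactant end of the path; C6-C5 is 1.98 Å long (bond order 0.78). Keep those two values in mind for the later point.

Where along this stretch does the summit stand? The transition state lies at 39% of the stretch of the path in which the bonds change. The calculation gives a barrier in electronic energy above the minimum at the reactant end of the path at B3LYP-D3(BJ)/def2-SVP in the gas phase that comes to 31.3 kcal/mol. Beside it stands a barrier in electronic energy above the minimum at the reactant end of the path at ωB97M-V/def2-TZVP//B3LYP-D3(BJ)/def2-SVP in the gas phase that comes to 33.8 kcal/mol.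

On the height, the blind forecast of 31.0 kcal/mol for the barrier in electronic energy above the minimum at the reactant end of the path at B3LYP-D3(BJ)/def2-SVP in the gas phase was 0.3 kcal/mol too low, which counts as a hit. Its place on the path comes next: the blind forecast that the transition state would be central holds: judged by how far the bond changes have come, the transition state is central. The breaking bond can be timed as well: C6-C5 reaches half of its change at 43% of the stretch of the path in which the bonds change.

How many stages does the path have? The blind forecast that the path would run in one stage holds: the path has a single stage.

Now look once more at C6-C5, on the other side of the summit, and set what you find beside the values you kept in mind. 73% into the stretch of the path in which the bonds change, the electronic energy at B3LYP-D3(BJ)/def2-SVP in the gas phase stands at 17.7 kcal/mol above the minimum at the reactant end of the path; C6-C5 is 2.38 Å long (bond order 0.19).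

The point at 73% of that stretch is not the path's end: its energy stands 26.8 kcal/mol above the minimum at the product end of the path. For the whole step, the calculation arrives at a -9.1 kcal/mol reaction energy in electronic energy between the minima at the two ends of the path at B3LYP-D3(BJ)/def2-SVP in the gas phase.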